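Start with what sits on the reacting atoms, and keep the drawn reaction in front of you: `CCC[C@H:1]([C:7]#[CH:4])[O:2][S:8]C>>CCC[CH:1]=[C:7]=[CH:4][S@@:8](C)=[O:2]`.

The step drawn here, read from left to right, is a [2,3]-sigmatropic rearrangement of a propargylic sulfenate to an allenyl sulfoxide.

What does C1 carry in the reactant, `CCC[C@H:1]([C:7]#[CH:4])[O:2][S:8]C`? It is a stereocentre bearing a hydrogen, an unbranched propyl chain, the oxygen O2 and the alkyne carbon C7. And its neighbours? C7 is the inner carbon of a terminal alkyne, joined by a triple bond to C4, and C4 bears a single hydrogen. O2 has two bonds, one to C1 and one to the sulfur S8. S8 carries a methyl group beside O2, and you find no bond between S8 and C4 in this structure.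

Which bonds have to change? Compare the two sides, label by label. C1-O2 breaks. C4-S8 forms, a new bond between the alkyne end and the sulfur. C4-C7 drops from a triple to a double bond, C7-C1 rises to a double bond, and O2-S8 rises to a double bond. At the saddle point the reacting atoms C1, O2, S8, C4 and C7 form a ring of five atoms.

What is new in the product, `CCC[CH:1]=[C:7]=[CH:4][S@@:8](C)=[O:2]`? You now have a cumulated chain of three carbons with C7 at its centre. C1 keeps its propyl chain and its hydrogen, C4 bears the sulfur, and S8 is the stereocentre marked in the drawing, with its methyl group and the oxygen O2.

Both barriers are electronic energies in the gas phase, counted from the reactant at its lowest located minimum, on geometries from B3LYP-D3(BJ)/def2-SVP.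

This step's barrier is 25.2 kcal/mol at M06-2X/def2-TZVP and 23.7 kcal/mol at ωB97M-V/def2-TZVP: it moves by -1.5 kcal/mol.

The class's own record, 65 steps computed alike: a median move of -1.8 kcal/mol, eight of ten from -2.5 kcal/mol to -1.5 kcal/mol: this step lies at the upper edge of that span.

In eight of ten or more of these steps the class's median, added to the barrier at M06-2X/def2-TZVP, gave the barrier at ωB97M-V/def2-TZVP to within 0.7 kcal/mol: on a next step of the class computed alike allow for that much.

For this step too the sum came within the allowance: 23.4 kcal/mol, 0.3 kcal/mol from its barrier at ωB97M-V/def2-TZVP; with nothing added the two barriers lie 1.5 kcal/mol apart; this step is one of the 65 steps counted.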